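Which way round does `[CH:1]#[N+:5][NH-:9]` add across the double bond of `[CH2:6]=[CH:2]N(C)C(C)=O`, and what barrier does each orientation have?

Start with what the drawn structures carry. In the three-atom component, C1 bears one hydrogen and is triply bonded to N5, N5 carries the positive formal charge, and the terminal N9 bears one hydrogen and the negative formal charge. In the alkene, C2 bears one hydrogen and the nitrogen of an amide group; that nitrogen also holds a methyl group and an acetyl group. C6 is a plain methylene end with two hydrogens and no other group.

Two pairings of these ends are possible. On the substituted carbon at carbon path, `[CH:1]#[N+:5][NH-:9].CC(=O)N(C)[CH:2]=[CH2:6]>>CC(=O)N(C)[C@H:2]1[CH:1]=[N:5][NH:9][CH2:6]1`, C1-C2 and N9-C6 form, and the ring of the product `CC(=O)N(C)[C@H:2]1[CH:1]=[N:5][NH:9][CH2:6]1` has C2 bonded to C1 and C6. On the substituted carbon at nitrogen path, `[CH:1]#[N+:5][NH-:9].CC(=O)N(C)[CH:2]=[CH2:6]>>CC(=O)N(C)[C@H:2]1[NH:9][N:5]=[CH:1][CH2:6]1`, C1-C6 and N9-C2 form, and the ring of the product `CC(=O)N(C)[C@@H:2]1[CH2:6][CH:1]=[N:5][NH:9]1` has C2 bonded to N9 and C6. On either path, C2-C6 drops to a single bond and C1-N5 drops to a double bond, and the reacting atoms form a ring of five atoms at the transition state.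

From these structures alone, the forecaster reasoned that the amide nitrogen would push density through the double bond onto C6. It expected C6 to be the nucleophilic carbon of the alkene. The forecaster thought that C1 would be the electrophilic end of the three-atom component, and that N9 would be its nucleophilic end. It reasoned that C1 should therefore pair with C6 and N9 with C2. The forecaster argued that the amide nitrogen would stabilise positive character on C2. It expected the rival pairing to put positive character on C6, where nothing would stabilise it. The forecaster expected that the substituted carbon at nitrogen path would have the lower barrier, and it guessed the size of the gap.

What follows is electronic energy at ωB97M-V/def2-TZVP on geometries from B3LYP-D3(BJ)/def2-SVP in the gas phase wherever nothing else is named, with each barrier counted from the separated molecules. The blind forecast that the substituted carbon at nitrogen path would have the lower barrier holds: the barrier in electronic energy above the separated molecules at ωB97M-V/def2-TZVP//B3LYP-D3(BJ)/def2-SVP in the gas phase on the substituted carbon at carbon path, 12.0 kcal/mol, is higher than that on the substituted carbon at nitrogen path, 7.3 kcal/mol. On the size of the gap, the blind forecast of 4.0 kcal/mol for the gap by which the substituted carbon at nitrogen path would lie below the other, both barriers taken in electronic energy above the separated molecules at ωB97M-V/def2-TZVP//B3LYP-D3(BJ)/def2-SVP in the gas phase, came out 0.7 kcal/mol too small, which counts as a hit.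

Each path can now be followed to its transition state. Bond orders are Wiberg bond orders in the IAO basis, at B3LYP-D3(BJ)/def2-SVP. Take the substituted carbon at carbon path, with C1-C2 and N9-C6 as the new bonds. C1-C2 has covered 29% of the way to its product bond order at the transition state of the substituted carbon at carbon path. For the partner bond, N9-C6 has covered 29% of the way to its product bond order. At the transition state of the substituted carbon at carbon path, N9-C6 and C1-C2 are about equally far along, and this structure has a synchronicity of 1.00 at the transition state of the substituted carbon at carbon path.

Now take the substituted carbon at nitrogen path, with C1-C6 and N9-C2 as the new bonds. C1-C6 has covered 32% of the way to its product bond order at the transition state of the substituted carbon at nitrogen path. For the partner bond here, N9-C2 has covered 14% of the way to its product bond order. At the transition state of the substituted carbon at nitrogen path, C1-C6 is further along than N9-C2, and this structure has a synchronicity of 0.59 at the transition state of the substituted carbon at nitrogen path.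

With both paths traced, they can be compared directly. The substituted carbon at nitrogen path is favoured over the substituted carbon at carbon path, of the paths computed, and the barrier in electronic energy above the separated molecules at ωB97M-V/def2-TZVP//B3LYP-D3(BJ)/def2-SVP in the gas phase of the substituted carbon at carbon path lies 4.7 kcal/mol above that of the substituted carbon at nitrogen path.

Two measures set the transition states apart. As to how far the new bonds have come, the mean share of their change in bond order that the two forming bonds have made at the transition state of the substituted carbon at nitrogen path, 23%, is smaller than that at the transition state of the substituted carbon at carbon path, 29%. As to the balance between the two new bonds, the synchronicity at the transition state of the substituted carbon at carbon path, 1.00, is larger than that at the transition state of the substituted carbon at nitrogen path, 0.59. On the position along the path, the transition state is early in both paths.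

The two products remain to be compared, and here the reaction energy in electronic energy between the separate, relaxed molecules of the two sides at ωB97M-V/def2-TZVP//B3LYP-D3(BJ)/def2-SVP in the gas phase on the substituted carbon at nitrogen path, -65.3 kcal/mol, is lower than that on the substituted carbon at carbon path, -62.7 kcal/mol. A further pair of barriers completes the answer: the barrier in electronic energy above the separated molecules at B3LYP-D3(BJ)/def2-SVP in the gas phase on the substituted carbon at carbon path, 8.4 kcal/mol, is higher than that on the substituted carbon at nitrogen path, 2.6 kcal/mol.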